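What the forecaster could see: the two structures, the bonds that change, the level, the medium and what was asked. What it could not see: any number from the calculation.

The reaction as drawn is `CCC(C)=[C:4]=[O:2].CO[C:5](C)=[C:8]=O>>CC/C(C)=[C:4]1/[O:2][C:8](=O)[C@:5]1(C)OC`. The step drawn here, read from left to right, is a [2+2] cycloaddition of two ketenes to a 4-alkylidene beta-lactone (the diketene type). Partner A is `CCC(C)=[C:4]=[O:2]`, which bears O2 and C4, and partner B is `CO[C:5](C)=[C:8]=O`, which bears C5 and C8.

Read the drawing first. O2 is bonded to C4, the central carbon of the ketene unit in partner A, and the far end of that unit carries an ethyl group and a methyl group. C5 is the end carbon of the ketene unit in partner B and carries a methoxy group and a methyl group. C8 is the central carbon of that unit, with its own oxygen. Two bonds form, and C5-C4 and C8-O2 are the new bonds. C5-C8 drops to a single bond, and C4-O2 drops to a single bond. The product holds a four-membered ring, and the carbon with the ethyl and methyl groups stays outside it, joined to the ring by a double bond. C8 keeps its own oxygen as a carbonyl group, and C5 ends up bonded to the methoxy group, the methyl group, C4 and C8.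

The forecaster reasoned that the two new bonds would form to very different extents. The forecaster argued that the methoxy and methyl groups would make C5 electron-rich, but it mistook the cause: C5 is the nucleophilic carbon because of π donation from the ketene oxygen on C8. It expected C5 to attack the electrophilic central carbon C4. Negative charge should then build on O2 and C8 should turn electrophilic, and ring closure between C8 and O2 would come in the same step but well behind. The forecaster pictured a saddle point with C5-C4 already short and C8-O2 still long. The forecaster judged the position central because one bond would be well advanced and the other would have barely begun. The forecaster reasoned that the methoxy group should lower the barrier somewhat, and it guessed a figure for the electronic barrier above the separated molecules.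

Now the calculation, beginning with geometry. The optimised transition state has C5-C4 measuring 2.13 Å at the transition state. The forecast of 2.05 Å for C5-C4 came out 0.08 Å too short, which counts as a hit. For the ring-closing contact, the same structure has C8-O2 measuring 2.21 Å. The forecast of 2.60 Å for C8-O2 came out 0.39 Å too long. For scale, the finished ring has C5-C4 measuring 1.53 Å at the product end of the path and C8-O2 measuring 1.39 Å.

Bond orders come next. By bond order is meant the Wiberg bond order in the IAO basis, by charge the IAO charge, at B3LYP-D3(BJ)/def2-SVP. The bond order of C5-C4 at the transition state, 0.31, is larger than that of C8-O2, 0.17. C5-C4 has covered 32% of the way to its product bond order at the transition state, and C8-O2 has covered 17% of the way to its product bond order. On the side of the old double bonds, the computed structure has a C5-C8 bond order of 1.30 and a C4-O2 bond order of 1.60. The two forming bonds have made 24% of their change in bond order on average. The same bond orders yield a synchronicity of 0.68 at the transition state. Along the path the bonds change in one stage. The blind forecast that the transition state would be central does not hold: the saddle point is early.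

Energies next. What follows is electronic energy at ωB97M-V/def2-TZVP on geometries from B3LYP-D3(BJ)/def2-SVP in the gas phase wherever nothing else is named, with each barrier counted from the separated molecules. Start with what it costs to bend the two molecules. The electronic distortion energy of partner A at B3LYP-D3(BJ)/def2-SVP in the gas phase, 14.1 kcal/mol, and that of partner B, 13.6 kcal/mol, are about the same. Against that distortion stands an electronic interaction energy of -15.0 kcal/mol between the two distorted partners at the transition state at B3LYP-D3(BJ)/def2-SVP in the gas phase. On the orbital side, the gap from the HOMO of partner A to the LUMO of partner B at B3LYP-D3(BJ)/def2-SVP, 4.5 eV, and the gap from the HOMO of partner B to the LUMO of partner A at B3LYP-D3(BJ)/def2-SVP, 4.6 eV, are about the same. The step as drawn comes with a reaction energy in electronic energy between the separate, relaxed molecules of the two sides at ωB97M-V/def2-TZVP//B3LYP-D3(BJ)/def2-SVP in the gas phase that comes to -45.4 kcal/mol.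

That leaves the climb itself. The first figure for it is a 12.8 kcal/mol barrier in electronic energy above the separated molecules at B3LYP-D3(BJ)/def2-SVP in the gas phase. The second is a 16.2 kcal/mol barrier in electronic energy above the separated molecules at ωB97M-V/def2-TZVP//B3LYP-D3(BJ)/def2-SVP in the gas phase. The blind forecast of 24.0 kcal/mol for the barrier in electronic energy above the separated molecules at ωB97M-V/def2-TZVP//B3LYP-D3(BJ)/def2-SVP in the gas phase came out 7.8 kcal/mol too high.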